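Student: What happens to the barrier of this migration when a 4-cyanophenyl group stands in place of a 2-chlorophenyl group?

Tutor: Let us begin with the drawing of the 4-cyanophenyl member: `C/[N:7]=[CH:1]/[O:9][c:3]1ncc(-c2ccc(C#N)cc2)cn1>>C[N:7]([CH:1]=[O:9])[c:3]1ncc(-c2ccc(C#N)cc2)cn1`. The pyrimidine carbon C3 carries O9 and has a ring nitrogen on each side. O9 is joined to C1, which bears one hydrogen and is double-bonded to N7, and N7 carries the methyl group. On the way to the product, C3-N7 forms and C3-O9 breaks, while O9-C1 rises to a double bond and C1-N7 drops to a single bond.

The other member is `C/[N:7]=[CH:1]/[O:9][c:3]1ncc(-c2ccccc2Cl)cn1`. Its reacting atoms are the same. The varied aryl group sits on the ring carbon para to C3, away from every reacting atom and from their neighbours. One phenyl ring has a cyano group para to the biaryl link, and the other has a chlorine ortho to it.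

The forecaster reasoned that this migration would be a nucleophilic substitution at C3 inside one molecule. It reasoned that negative charge would build on the pyrimidine ring and reach the carbon bearing the aryl group. The forecaster expected the cyano group to draw on that charge through the biaryl link. The forecaster judged that the ortho chlorine would twist its phenyl ring out of the pyrimidine plane and would offer only weak inductive help. The forecaster reasoned that the distance across two rings would temper the effect. It expected the 4-cyanophenyl member to have the lower barrier by a gap of that tempered size.

Energies are given in electronic energy at ωB97M-V/def2-TZVP//B3LYP-D3(BJ)/def2-SVP in the gas phase and a barrier is counted from the reactant at its lowest located minimum, unless something else is named. The blind forecast that the 4-cyanophenyl member would have the lower barrier holds: the barrier in electronic energy above the reactant at its lowest located minimum at ωB97M-V/def2-TZVP//B3LYP-D3(BJ)/def2-SVP in the gas phase for the 2-chlorophenyl member, 34.7 kcal/mol, is higher than that for the 4-cyanophenyl member, 33.6 kcal/mol. On the width of the gap, the blind forecast of 1.5 kcal/mol for the gap by which the 4-cyanophenyl member would lie below the other, both barriers taken in electronic energy above the reactant at its lowest located minimum at ωB97M-V/def2-TZVP//B3LYP-D3(BJ)/def2-SVP in the gas phase, came out 0.4 kcal/mol too large, which counts as a hit. Set side by side, the barrier in electronic energy above the reactant at its lowest located minimum at ωB97M-V/def2-TZVP//B3LYP-D3(BJ)/def2-SVP in the gas phase of the 4-cyanophenyl member lies 1.1 kcal/mol below that of the 2-chlorophenyl member.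

Now look inside each transition state, at C3-N7 and C3-O9. The bond orders are of Wiberg's kind, in the IAO basis, at B3LYP-D3(BJ)/def2-SVP. The two members are about the same in the C3-N7 distance, the C3-O9 distance, the mean share of their change in bond order that the two forming and breaking bonds have made and the synchronicity, all at the transition state. As for the place of the saddle point on the path, the transition state is central in both members.

At the end of the step, the reaction energy in electronic energy between the reactant and the product, each at its lowest located minimum at ωB97M-V/def2-TZVP//B3LYP-D3(BJ)/def2-SVP in the gas phase for the 2-chlorophenyl member, -24.2 kcal/mol, and that for the 4-cyanophenyl member, -24.1 kcal/mol, are about the same. The last pair of barriers belongs to the method that supplied the geometries: the barrier in electronic energy above the reactant at its lowest located minimum at B3LYP-D3(BJ)/def2-SVP in the gas phase for the 2-chlorophenyl member, 33.6 kcal/mol, is higher than that for the 4-cyanophenyl member, 32.5 kcal/mol.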